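`COC(=O)C[CH2:7][N+:4]#[C-:5]`

The bond C7-C5 has to form and the bond C7-N4 has to break in the reaction `COC(=O)C[CH2:7][N+:4]#[C-:5]>>COC(=O)C[CH2:7][C:5]#[N:4]`. The step drawn here, read from left to right, is a rearrangement of an isocyanide to a nitrile. The reactant, `[C-:5]#[N+:4][CH2:7]CC(=O)OC`, is an isocyanide and a methyl ester, whose carbonyl carbon bears a chain of two methylene groups. The outer methylene group is C7, which carries two hydrogens and is bonded to the nitrogen N4. N4 is triply bonded to the terminal carbon C5, with a formal positive charge on N4 and a formal negative charge on C5. The product, `COC(=O)C[CH2:7][C:5]#[N:4]`, is a nitrile and a methyl ester: C7 is bonded to C5, C5 is triply bonded to the terminal nitrogen N4, and no atom carries a formal charge. In the reactant C7 has a carbon and a nitrogen as its heavy neighbours; in the product both of its heavy neighbours are carbon atoms. Electronic energies in the gas phase are used throughout; reaction energies are differences between the reactant and the product, each at its lowest located minimum; the geometries come from B3LYP-D3(BJ)/def2-SVP and stay the same at both levels. From B3LYP-D3(BJ)/def2-SVP to ωB97M-V/def2-TZVP this step's reaction energy goes from -20.3 kcal/mol to -20.7 kcal/mol: the reaction energy shifts by -0.4 kcal/mol. Within the class, over 192 counted steps, the median shift is -0.5 kcal/mol, with eight of ten between -0.6 kcal/mol and -0.3 kcal/mol; this step is among those counted and lies inside that span. As to a further step of the class, take 0.5 kcal/mol off its reaction energy at B3LYP-D3(BJ)/def2-SVP to estimate the one at ωB97M-V/def2-TZVP, usually to within 0.2 kcal/mol (how far the span above reaches from its median); the margin is on the shift between the two levels alone, not on how accurate either level is. Worked on this step, -20.3 kcal/mol less 0.5 kcal/mol makes -20.8 kcal/mol; the value computed at ωB97M-V/def2-TZVP is -20.7 kcal/mol; the difference, 0.1 kcal/mol, is inside the margin.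

How often such an estimate holds was counted on some computed cases of the class; for further cases it may hold less often.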